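Student: How high is the barrier for `[H]/N=[CH:3]/[N+:7](=[C:9](C)C)[C-:8](C)C>>[H]/N=[CH:3]/[C:9](C)(C)[N:7]=[C:8](C)C`, and what does its transition state look like?

Tutor: On the structures alone, the forecaster thought of a poorly stabilized ylide. Let us read the drawing with that thought in mind. C3 sits on N7, which carries the positive charge and a double bond to C9, and C8 carries the negative charge. On the other side of the arrow C3 sits on C9, so C9-C3 forms, C3-N7 breaks, C9-N7 drops to a single bond and C8-N7 rises to a double bond.

The forecaster reasoned that the methyl groups beside C8 would donate electron density and accept none. It concluded that the starting material should lie high in energy and that the step should run strongly downhill. That driving force was expected to pull the transition state toward the reactant side and to lower the barrier. A second consideration was expected to push the other way. The forecaster argued that a concerted migration across a four-electron system should suffer from poor orbital overlap. It pictured C3 bridged between N7 and C9 in a three-center arrangement. The two methyl groups on C9 were expected to add a further cost at the new quaternary carbon. The imine unsaturation on C3 was expected to help somewhat. From that balance the forecaster expected a figure for the barrier, a stretched C3-N7 bond, a still long C9-C3 bond and an early transition state.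

Now the energies. Energies are given in electronic energy at M06-2X/def2-TZVP//B3LYP-D3(BJ)/def2-SVP in the gas phase, unless something else is named, and a barrier is counted from the minimum at the reactant end of the path. For the climb itself, the calculation gives a barrier of 11.1 kcal/mol in electronic energy above the minimum at the reactant end of the path at M06-2X/def2-TZVP//B3LYP-D3(BJ)/def2-SVP in the gas phase. The blind forecast of 25.0 kcal/mol for the barrier in electronic energy above the minimum at the reactant end of the path at M06-2X/def2-TZVP//B3LYP-D3(BJ)/def2-SVP in the gas phase lies 13.9 kcal/mol over the calculated value. The step as a whole comes with a reaction energy of -46.9 kcal/mol in electronic energy between the minima at the two ends of the path at M06-2X/def2-TZVP//B3LYP-D3(BJ)/def2-SVP in the gas phase.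

Next comes the geometry at the top of the climb. The optimised structure has a single imaginary frequency of 333i cm-1, and of the stretching of the two forming and breaking bonds in the imaginary mode, C9-C3 makes up 79%. Take the new bond. The computed structures show a C9-C3 distance of 1.75 Å at the transition state, on the way to a C9-C3 distance of 1.53 Å at the product end of the path. The blind forecast of 2.12 Å for C9-C3 at the transition state is 0.37 Å longer than the calculated value. Then take the bond that is being lost. Its computed values are a C3-N7 distance of 1.45 Å at the reactant end of the path and then a C3-N7 distance of 1.52 Å at the transition state. The forecast of 1.90 Å for C3-N7 is 0.38 Å longer than the calculated value.

How far has each bond come? Here bond orders are Wiberg bond orders in the IAO basis and charges are IAO charges, at B3LYP-D3(BJ)/def2-SVP. The calculation finds a C9-C3 bond order of 0.57 at the transition state, a C3-N7 bond order of 0.77 and a C8-N7 bond order of 1.52. Charges offer one further view of the shift. The carbon that receives the migrating group appears as C9 with a charge of -0.06 e at the reactant end of the path, then C9 with a charge of 0.06 e at the transition state. The nitrogen appears as N7 with a charge of -0.01 e at the reactant end of the path, then N7 with a charge of -0.09 e at the transition state. Now put the bond orders on a scale of progress: C9-C3 has made 57% of its change in bond order, while C3-N7 has made 18% of its change in bond order. Along the path C9-C3 changes before C3-N7. On average the two forming and breaking bonds stand at 37% of their change in bond order at the transition state, with a synchronicity of 0.48 at the transition state. On the position along the path, the blind forecast that the transition state would be early holds: the transition state is early.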